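You asked how this bicyclic compound comes apart and how high the climb on the way is, so let us take it slowly.

Start with what the drawing itself tells you: `C[C@H]1[C@H](C=O)[C@@H:9]2[CH:8]=[N:6][C@@:7]1(C)[N:3]=[N:4]2>>C[C@H]1[C@H](C=O)[CH:9]=[CH:8][N:6]=[C:7]1C.[N:4]#[N:3]`. Look at the atoms that carry the bridge of two nitrogens. C7 bears a methyl group and is bonded to the ring nitrogen N6, to N3 of the bridge, and to a ring carbon with a second methyl group. C9 bears a hydrogen and is bonded to C8, to N4 of the bridge, and to the ring carbon that carries the aldehyde group. So the aldehyde group sits one carbon away from C9, and C8 and N6 are joined by a double bond as drawn. The product keeps a six-membered ring, and the other product is dinitrogen.

Now read off which bonds have to change. Two bonds break: C7-N3 and N4-C9. C7-N6 rises to a double bond, C9-C8 rises to a double bond, and C8-N6 drops to a single bond. N3-N4 becomes the triple bond of dinitrogen. As drawn, from left to right, this step is a retro-Diels-Alder loss of dinitrogen from the bicyclic adduct of an azine and an alkene.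

Here is what a forecaster expected from these structures alone. It reasoned that the two breaking bonds would differ. The forecaster thought that N6 and the methyl group would share the electron deficiency developing at C7. The partial bond at C9 should be less well stabilised. The forecaster expected C7-N3 to stretch first and N4-C9 to follow within the same transition state. It reasoned that no intermediate would sit between the two cleavages, because the departing nitrogen would gain so much by completing the second break at once. The whole process should therefore run in one stage. The forecaster pictured both carbon-nitrogen bonds as only partly stretched at the transition state, and it judged that this point should lie early in so strongly downhill a step. The forecaster also assumed that the methyl group and the imine would lower the barrier, and it guessed a figure for the height.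

With those expectations on the table, we can walk along the path. One convention is needed for every energy that comes: the level is B3LYP-D3(BJ)/def2-SVP in the gas phase and the energies are given in electronic energy, unless something else is named; a barrier is counted from the minimum at the reactant end of the path. One more is needed for the bonds: by bond order is meant the Wiberg bond order in the IAO basis, by charge the IAO charge.

Where on the path does the transition state lie? The transition state lies at 25% of the stretch of the path in which the bonds change. What do the two bonds to the bridge look like at that place? At 25% of the stretch of the path in which the bonds change the electronic energy at B3LYP-D3(BJ)/def2-SVP in the gas phase is 6.4 kcal/mol above the minimum at the reactant end of the path, with C7-N3 at 1.79 Å (bond order 0.58), N4-C9 at 1.84 Å (0.58).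

Now the height of the crest. The climb comes out as a barrier of 6.4 kcal/mol in electronic energy above the minimum at the reactant end of the path at B3LYP-D3(BJ)/def2-SVP in the gas phase. Beside it stands a barrier of 9.7 kcal/mol in electronic energy above the minimum at the reactant end of the path at ωB97M-V/def2-TZVP//B3LYP-D3(BJ)/def2-SVP in the gas phase. The blind forecast of 27.0 kcal/mol for the barrier in electronic energy above the minimum at the reactant end of the path at B3LYP-D3(BJ)/def2-SVP in the gas phase lies 20.6 kcal/mol over the calculated value.

Next, the position of the crest along the path. The blind forecast that the transition state would be early holds: judged by how far the bond changes have come, the transition state is early.

What about the sequence of the two carbon-nitrogen bonds? Follow each one through its change and note where it reaches the middle. C7-N3 reaches half of its change at 34% of the stretch of the path in which the bonds change, and N4-C9 reaches half of its change at 33% of that stretch. N4-C9 and C7-N3 are about equally far along at the transition state. The blind forecast that C7-N3 would change before N4-C9 along the path does not hold: along the path N4-C9 and C7-N3 change together.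

That leaves the overall shape of the path. The forecast that the path would run in one stage holds: the path runs in one stage.

Now go on past the crest and look again at the same two bonds to the bridge, along with the energy at that place. At 95% of the stretch of the path in which the bonds change the electronic energy at B3LYP-D3(BJ)/def2-SVP in the gas phase is 21.9 kcal/mol below the minimum at the reactant end of the path, with C7-N3 at 2.44 Å (bond order 0.06), N4-C9 at 2.51 Å (0.06). At 95% of that stretch the path is not yet at its end: the energy there lies 12.8 kcal/mol above the minimum at the product end of the path. The calculation finds a -34.7 kcal/mol reaction energy in electronic energy between the minima at the two ends of the path at B3LYP-D3(BJ)/def2-SVP in the gas phase.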